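For the reaction `Clc1ccccc1[N:8]=[N+:9]=[N-:4].C1CC1[C:2]#[CH:7]>>Clc1ccccc1-[n:8]1[n:9][n:4][cH:7][c:2]1C1CC1`, how high is the barrier, and how does that number vary with the level of theory?

N8 carries the aryl ring, and the ring position next to N8 bears a chlorine. N9 links N8 to the terminal nitrogen N4. On the alkyne, C2 carries the cyclopropyl group and C7 carries a hydrogen. The bonds N8-C2 and N4-C7 form. The product contains a five-membered ring of three nitrogens and two carbons, with the aryl ring and the cyclopropyl group on neighbouring ring atoms. As drawn, from left to right, this step is a 1,3-dipolar cycloaddition of an azide to an alkyne.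

From these structures the forecaster reasoned that nothing activated either partner strongly. It expected the cyclopropyl group to give the alkyne no electronic pull. The forecaster thought the chlorophenyl group would leave the character of the addition much the same. The forecaster expected the chlorine to twist the aryl ring out of the azide plane. It expected the cyclopropyl group beside that twisted ring to raise the barrier a little. For the reaction energy, the forecaster reasoned that two pi bonds would be traded for two new sigma bonds. It expected the new ring to add to that gain. It thought the cyclopropyl group and the twisted ring would trim the gain slightly.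

Now to the height of the barrier. Unless something else is named, barriers are counted from the separated molecules and given in electronic energy, in the gas phase, at ωB97M-V/def2-TZVP//B3LYP-D3(BJ)/def2-SVP. The calculation arrives at a barrier of 17.3 kcal/mol at ωB97M-V/def2-TZVP//B3LYP-D3(BJ)/def2-SVP in the gas phase, in electronic energy, above the separated molecules. The blind forecast of 25.0 kcal/mol for the barrier in electronic energy above the separated molecules at ωB97M-V/def2-TZVP//B3LYP-D3(BJ)/def2-SVP in the gas phase proved 7.7 kcal/mol too high.

The next question is what the choice of level does to this number. On the geometries optimised at B3LYP-D3(BJ)/def2-SVP, the saddle point's and those of the minima on both sides, the barrier in electronic energy above the separated molecules in the gas phase comes to 12.1 kcal/mol at B3LYP-D3(BJ)/def2-SVP, 15.0 kcal/mol at B3LYP-D3(BJ)/def2-TZVP, 12.1 kcal/mol at PBE0-D3(BJ)/def2-SVP, 14.3 kcal/mol at PBE0-D3(BJ)/def2-TZVP and 17.3 kcal/mol at ωB97M-V/def2-TZVP. Take the basis set alone: going from B3LYP-D3(BJ)/def2-SVP to B3LYP-D3(BJ)/def2-TZVP//B3LYP-D3(BJ)/def2-SVP, in electronic energy in the gas phase, raises the barrier, counted from the separated molecules, by 2.9 kcal/mol. Then the functional alone: going from B3LYP-D3(BJ)/def2-SVP to PBE0-D3(BJ)/def2-SVP//B3LYP-D3(BJ)/def2-SVP, in electronic energy in the gas phase, moves the barrier, counted from the separated molecules, by 0.0 kcal/mol: the two values count as about the same. Now both changes at once: going from B3LYP-D3(BJ)/def2-SVP to PBE0-D3(BJ)/def2-TZVP//B3LYP-D3(BJ)/def2-SVP, in electronic energy in the gas phase, raises the barrier, counted from the separated molecules, by 2.2 kcal/mol.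

What remains is where the step leads. The step delivers a reaction energy of -73.9 kcal/mol at ωB97M-V/def2-TZVP//B3LYP-D3(BJ)/def2-SVP in the gas phase, in electronic energy, between the separate, relaxed molecules of the two sides. The blind forecast of -60.0 kcal/mol for the reaction energy in electronic energy between the separate, relaxed molecules of the two sides at ωB97M-V/def2-TZVP//B3LYP-D3(BJ)/def2-SVP in the gas phase proved 13.9 kcal/mol too high. The path shows a reaction energy of -67.8 kcal/mol at ωB97M-V/def2-TZVP//B3LYP-D3(BJ)/def2-SVP in the gas phase, in electronic energy, between the minima at the two ends of the path. The same path shows a reaction energy of -64.1 kcal/mol at B3LYP-D3(BJ)/def2-SVP in the gas phase, in electronic energy, between the minima at the two ends of the path.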